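A forecaster could see the drawn structures, the bonds that change, the level and the medium; it could see no number from the calculation, whether energy, distance or bond order. The reaction as drawn is `O=c1o[cH:7][cH:6][cH:1][c:2]1Cl.c1coc([C:8]#[CH:9])n1>>O=C1O[C@H:7]2[CH:6]=[CH:1][C@:2]1(Cl)[C:8](c1ncco1)=[CH:9]2`. As drawn, from left to right, this step is a Diels-Alder reaction of a 2-pyrone with an alkyne. Partner A is `O=c1o[cH:7][cH:6][cH:1][c:2]1Cl`, which bears C1, C2, C6 and C7, and partner B is `[CH:9]#[C:8]c1ncco1`, which bears C8 and C9. In partner A the ring has six atoms: the carbonyl carbon, the ring oxygen, C7, C6, C1 and C2. C7 is bonded to the ring oxygen, and C2 carries the chlorine and is bonded to the carbonyl carbon. In partner B, C8 carries the oxazole ring and C9 is the terminal carbon of the alkyne. Two bonds form, C2-C8 and C7-C9, and in the product the ester group stays as a bridge between C2 and C7.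

The forecaster judged the ring of partner A to be electron-poor and the alkyne of partner B to be only weakly activated. It reasoned that alkynes would be less reactive than alkenes and that partner A would pay for giving up the conjugation of its ring. It expected the cost of bringing two molecules together to raise the barrier further. The forecaster reasoned that the terminal carbon C9 should bond to C7 more completely, while C2-C8 between the two substituted carbons should trail. It assumed a shorter distance for C7-C9 than for C2-C8 at the transition state. The forecaster thought that partner A would give up ring stabilisation and that the reaction would release a moderate amount of energy; it concluded that the transition state would be central.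

Now to the calculation: what follows is free energy (low modes after Grimme, 1 atm) at ωB97M-V/def2-TZVP on geometries from B3LYP-D3(BJ)/def2-SVP in the gas phase wherever nothing else is named, with each barrier counted from the separated molecules. Over the whole step the calculation gives a reaction energy of -20.0 kcal/mol in free energy (low modes after Grimme, 1 atm) between the separate, relaxed molecules of the two sides at ωB97M-V/def2-TZVP//B3LYP-D3(BJ)/def2-SVP in the gas phase. The climb to the saddle point comes next. In the calculation, keeping the structures of the saddle point and of the minima on both sides as B3LYP-D3(BJ)/def2-SVP gave them, the barrier in free energy (low modes after Grimme, 1 atm) above the separated molecules in the gas phase is 29.2 kcal/mol at B3LYP-D3(BJ)/def2-SVP, 38.7 kcal/mol at B3LYP/6-31G(d), 32.9 kcal/mol at B3LYP-D3(BJ)/def2-TZVP, 33.5 kcal/mol at M06-2X/6-31G(d) and 36.4 kcal/mol at ωB97M-V/def2-TZVP. The blind forecast of 27.5 kcal/mol for the barrier in free energy (low modes after Grimme, 1 atm) above the separated molecules at ωB97M-V/def2-TZVP//B3LYP-D3(BJ)/def2-SVP in the gas phase was 8.9 kcal/mol too low.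

The next question concerns the frontier orbitals of the two separate molecules. On one side stand the HOMO of partner A at -6.7 eV at B3LYP-D3(BJ)/def2-SVP and the LUMO of partner A at -2.1 eV at B3LYP-D3(BJ)/def2-SVP. On the other side stand the HOMO of partner B at -6.8 eV at B3LYP-D3(BJ)/def2-SVP and the LUMO of partner B at -1.3 eV at B3LYP-D3(BJ)/def2-SVP. Across the two molecules, the gap from the HOMO of partner A to the LUMO of partner B at B3LYP-D3(BJ)/def2-SVP, 5.4 eV, is larger than the gap from the HOMO of partner B to the LUMO of partner A at B3LYP-D3(BJ)/def2-SVP, 4.7 eV.

The geometry of the saddle point is the next question. The optimised structure has C2-C8 measuring 2.71 Å at the transition state. The forecast of 2.40 Å for C2-C8 was 0.31 Å too short. The second forming bond appears as C7-C9 measuring 1.95 Å. The forecast of 2.20 Å for C7-C9 was 0.25 Å too long. For scale, the finished bonds are C2-C8 measuring 1.54 Å at the product end of the path and C7-C9 measuring 1.51 Å.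

The electronic side of the saddle point comes next: charges are IAO charges and bond orders are Wiberg bond orders in the IAO basis, at B3LYP-D3(BJ)/def2-SVP. The forming bonds show a C2-C8 bond order of 0.15 at the transition state and a C7-C9 bond order of 0.48. The alkyne of partner B shows a C8-C9 bond order of 2.36. Around the ring of partner A the saddle point has a C1-C6 bond order of 1.43, a C2-C1 bond order of 1.43 and a C6-C7 bond order of 1.29. In terms of progress, C2-C8 has covered 16% of the way to its product bond order, and C7-C9 has covered 48% of the way to its product bond order. Along the path the bonds change in one stage, and along the path C7-C9 changes before C2-C8. For the pair, the two forming bonds have made 32% of their change in bond order on average at the transition state. The blind forecast that the transition state would be central does not hold: the transition state is early.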